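How do I read this step from its structures, and how far does its barrier depend on the kind of calculation behind it?

Begin with the groups on the reacting atoms, which the drawn reaction puts in front of you: `[F:7][C:4][F:1].CC(C)(c1cccc(C#N)c1)[C:9]#[CH:3]>>CC(C)(c1cccc(C#N)c1)[C:9]1=[CH:3][C@@:4]1([F:7])[F:1]`. As drawn, from left to right, this step is an addition of a singlet carbene to an alkyne (a cyclopropene forms).

Take the carbene first. In `[F:7][C:4][F:1]`, the central atom is C4, and its two substituents are F7 and F1. C4 carries no hydrogen and no carbon group, so any carbon-carbon bond at C4 in the product has to be made to the alkyne.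

Now the alkyne, `[CH:3]#[C:9]C(C)(C)c1cccc(C#N)c1`, which is terminal. C3 is the end carbon of the triple bond and bears one hydrogen. C9 is the inner carbon of the triple bond and bears a quaternary carbon. That neighbouring carbon has no hydrogen: it carries two methyl groups and a six-membered aromatic ring. The ring has a cyano group in the meta position relative to the quaternary carbon. The cyano group stands on neither a reacting atom nor a neighbour of one, and none of its bonds changes in the drawing.

So the two ends of the triple bond differ as drawn: C3 has a hydrogen, and C9 has the carbon substituent. C4 becomes bonded to each of them. Two bonds form, C4-C3 and C4-C9, and C3-C9 drops to a double bond.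

The product, `CC(C)([C:9]1=[CH:3][C:4]1([F:7])[F:1])c1cccc(C#N)c1`, has a new three-membered ring made of C3, C4 and C9, in which C4 bears F7 and F1, C3 bears its hydrogen and C9 bears the quaternary carbon.

Electronic energies in the gas phase, barriers from the separated molecules; both levels on geometries from B3LYP-D3(BJ)/def2-SVP. The barrier of this step: 3.8 kcal/mol at B3LYP-D3(BJ)/def2-SVP; 7.2 kcal/mol at B3LYP-D3(BJ)/def2-TZVP; the move, +3.4 kcal/mol. Over 35 steps of the class, computed alike, that change has a median of +2.9 kcal/mol; its middle eight tenths run from +2.4 kcal/mol to +3.5 kcal/mol: this step lies inside that span. For a next step of this class computed alike: add the class's median to the barrier at B3LYP-D3(BJ)/def2-SVP and allow for 0.6 kcal/mol: in eight of ten or more of these steps the sum lay that near the barrier at B3LYP-D3(BJ)/def2-TZVP. This step's own sum, 6.7 kcal/mol, misses its barrier at B3LYP-D3(BJ)/def2-TZVP by 0.5 kcal/mol: within the allowance; with nothing added the two barriers lie 3.4 kcal/mol apart; this step is one of the 35 steps counted.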